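The ring of six reacting atoms at the saddle point of `C[CH2:9][C@@H:3](C#N)[O:5][CH:8]=[O:7]>>C/[CH:9]=[CH:3]/C#N.[O:5]=[CH:8][OH:7]` runs through H9, C9, C3, O5, C8 and O7. The step drawn here, read from left to right, is an ester pyrolysis (syn elimination of an acid from a carboxylic or carbonic ester). In the ester `C[CH2:9][C@@H:3](C#N)[O:5][CH:8]=[O:7]`, C3 carries the cyano group and the oxygen O5 of the formate group, while the neighbouring carbon C9 carries the methyl group and the hydrogen H9. O7 is the carbonyl oxygen on C8, and it is the atom that takes up H9. Reading round the ring, H9-C9 breaks and H9-O7 forms at one end, and C3-O5 breaks at the other. C9-C3 rises to a double bond, O5-C8 gains double-bond character, and C8-O7 drops to a single bond. One molecule thus leaves as two: the alkene `C/[CH:9]=[CH:3]/C#N`, drawn with its methyl and cyano groups trans, and the acid `[O:5]=[CH:8][OH:7]`, in which O5 is the carbonyl oxygen and O7 carries the former H9. The stereocentre at C3 is lost with the new double bond.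

The drawing tells which bonds change, and it holds no energy. How high does the saddle point lie above the ester, what is the energy between the two sides of the reaction, and how far do these numbers differ from one level to another? The saddle point and the minima on both sides were optimised at B3LYP-D3(BJ)/def2-SVP, the geometry's own level, and each other level named below is a single point on those same geometries. Here the level is B3LYP-D3(BJ)/def2-SVP in the gas phase, energies are told in electronic energy and a barrier is measured from the reactant at its lowest located minimum, save where something else is named. For the climb from the ester to the saddle point, the calculation gives a 48.2 kcal/mol barrier at B3LYP-D3(BJ)/def2-SVP in the gas phase, in electronic energy, above the reactant at its lowest located minimum. For the two sides of the reaction, the optimised molecules yield a 12.3 kcal/mol reaction energy at B3LYP-D3(BJ)/def2-SVP in the gas phase, in electronic energy, between the separate, relaxed molecules of the two sides.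

The other levels take these structures in turn, one functional after another on one basis set, and then a second basis set. A first single point gives a 50.6 kcal/mol barrier at PBE0-D3(BJ)/def2-SVP//B3LYP-D3(BJ)/def2-SVP in the gas phase, in electronic energy, above the reactant at its lowest located minimum. The same single point yields a 15.1 kcal/mol reaction energy at PBE0-D3(BJ)/def2-SVP//B3LYP-D3(BJ)/def2-SVP in the gas phase, in electronic energy, between the separate, relaxed molecules of the two sides. From B3LYP-D3(BJ)/def2-SVP to PBE0-D3(BJ)/def2-SVP//B3LYP-D3(BJ)/def2-SVP the barrier, counted from the reactant at its lowest located minimum, rises by 2.4 kcal/mol; both barriers are in electronic energy in the gas phase. A second single point, on the same basis set, gives a 54.3 kcal/mol barrier at ωB97X-D/def2-SVP//B3LYP-D3(BJ)/def2-SVP in the gas phase, in electronic energy, above the reactant at its lowest located minimum. For the two sides it yields a 14.3 kcal/mol reaction energy at ωB97X-D/def2-SVP//B3LYP-D3(BJ)/def2-SVP in the gas phase, in electronic energy, between the separate, relaxed molecules of the two sides. From B3LYP-D3(BJ)/def2-SVP to ωB97X-D/def2-SVP//B3LYP-D3(BJ)/def2-SVP the barrier, counted from the reactant at its lowest located minimum, rises by 6.1 kcal/mol; both barriers are in electronic energy in the gas phase. The last single point uses another functional and another basis set, and it gives a 54.4 kcal/mol barrier at ωB97M-V/def2-TZVP//B3LYP-D3(BJ)/def2-SVP in the gas phase, in electronic energy, above the reactant at its lowest located minimum. The two sides there come to an 11.0 kcal/mol reaction energy at ωB97M-V/def2-TZVP//B3LYP-D3(BJ)/def2-SVP in the gas phase, in electronic energy, between the separate, relaxed molecules of the two sides. From B3LYP-D3(BJ)/def2-SVP to ωB97M-V/def2-TZVP//B3LYP-D3(BJ)/def2-SVP the barrier, counted from the reactant at its lowest located minimum, rises by 6.2 kcal/mol; both barriers are in electronic energy in the gas phase.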